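`CO[B:6](OC)[CH2:4]/[CH:2]=[CH:3]/Cl.FC(F)[CH:5]=[O:7]`

The bonds to be made are C3-C5 and B6-O7, and the bond to be broken is C4-B6, in the reaction `CO[B:6](OC)[CH2:4]/[CH:2]=[CH:3]/Cl.FC(F)[CH:5]=[O:7]>>CO[B:6](OC)[O:7][C@H:5](C(F)F)[C@@H:3](Cl)[CH:2]=[CH2:4]`. Two bonds form and one breaks, and three other bonds change their order. One partner is an allylboronic ester: B6 carries two methoxy groups and the methylene carbon C4, C4 is joined to C2, and C2 is double-bonded to C3, which bears the chlorine atom. The other partner is an aldehyde whose carbonyl carbon C5 bears a difluoromethyl group and whose oxygen is O7. Read from the boron end, the product still has both methoxy groups on B6, but the third neighbour of B6 is now O7, so the boron has traded a carbon neighbour for an oxygen neighbour. O7 stays on C5, and O7-C5 drops to a single bond. C5 is joined to C3 through the new bond C3-C5. The allyl unit is therefore transposed: the new carbon-carbon bond stands at C3, the chlorine-bearing end, and C4, the end that held boron, becomes a terminal methylene group. C2-C4 rises to a double bond, and C3-C2 drops to a single bond. The chlorine atom stays on C3 and the difluoromethyl group stays on C5, and both carbons are stereocentres in the product as drawn. Counting electron pairs, the pair of the C3-C2 double bond goes into C3-C5, the second pair of O7-C5 goes into B6-O7, and the pair of C4-B6 goes into C2-C4. At the transition state the reacting atoms form a ring of six atoms, running B6, O7, C5, C3, C2, C4 and back to B6, and this ring is a chair. How high is the barrier to this saddle point?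

Energies are electronic, at B3LYP-D3(BJ)/def2-SVP; the barrier is counted from the complex of the two partners; each number in a solvent rests on single points at the gas-phase geometries and is set against the gas phase; 0.5 kcal/mol or less counts as about the same. For this step the calculation gives a barrier of 8.7 kcal/mol in the gas phase. In acetonitrile the conductor-like model lowers the barrier by 0.3 kcal/mol and SMD lowers it by 0.1 kcal/mol: both count as about the same as in the gas phase. In toluene the conductor-like model lowers the barrier by 0.1 kcal/mol and SMD raises it by 0.1 kcal/mol: both count as about the same as in the gas phase. Between the two solvents in the conductor-like model the barrier differs by 0.2 kcal/mol, which counts as about the same. By charge is meant the IAO charge. The labelled atoms are C2, C3 and C4 of the allyl chain, C5 and O7 of the carbonyl group and the boron atom B6; at them C3-C5 and B6-O7 form, C4-B6 breaks, C2-C4 rises to a double bond, and C3-C2 and O7-C5 drop to single bonds. The labelled atoms bear 0.19 e less charge, whatever its sign, at the transition state than at the reactant end of the path. Of every 100 steps computed alike whose labelled atoms bear over 0.10 e less charge, signs aside, at the transition state, acetonitrile in the conductor-like model lowers the barrier in 31, leaves it about the same in 36 and raises it in 33: this step is one of the 36 with about the same barrier; in SMD acetonitrile leaves this step's barrier about the same.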